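Which bonds change in the step `O=[N+]([O-])c1cccc([C@@H:2]2[CH2:3][CH:6]=[N:9]2)c1>>O=[N+]([O-])c1cccc(/[CH:2]=[N:9]/[CH:6]=[CH2:3])c1`, and how high is its barrier?

C2 carries one hydrogen and a phenyl ring with a nitro group meta to the point of attachment, and its remaining two bonds go to C3 and N9. C3 is a methylene group, C6 bears one hydrogen, and N9 bears neither hydrogen nor substituent. The reactant `O=[N+]([O-])c1cccc([C@@H:2]2[CH2:3][CH:6]=[N:9]2)c1` is a four-membered ring of three carbons and one nitrogen. As drawn, C2 is its one stereocentre. The formal charges stand on the nitro group alone, a positive one on its nitrogen and a negative one on one oxygen, and that group is drawn alike on both sides of the arrow. The step drawn here, read from left to right, is a four-electron ring opening of a 1-azetine.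

Going round the ring, C2 is bonded to C3, C3 to C6, C6 to N9 by the double bond, and N9 back to C2. The C3-C2 bond breaks, so the ring opens. C3-C6 rises to a double bond, N9-C2 rises to a double bond, and C6-N9 drops to a single bond. No hydrogen changes its carbon: C3 keeps two, and C6 and C2 keep one each. The product `[CH2:3]=[CH:6]/[N:9]=[CH:2]/c1cccc([N+](=O)[O-])c1` is an open chain with two new double bonds, a carbon-carbon one at its methylene end and a carbon-nitrogen one at the carbon that bears the aryl group. C2 is trigonal there and carries no stereocentre.

Geometries from B3LYP-D3(BJ)/def2-SVP; on them electronic energies in the gas phase, barriers from the reactant at its lowest located minimum. From B3LYP/def2-SVP to B3LYP-D3(BJ)/def2-SVP this step's barrier goes from 26.4 kcal/mol to 26.7 kcal/mol: by +0.3 kcal/mol. That move has a median of -0.3 kcal/mol in its class (328 steps computed alike) and runs from -1.3 kcal/mol to +0.3 kcal/mol in eight of ten: this step lies at the upper edge of that span. A small median move, -0.3 kcal/mol: on a next step of this class computed alike allow for 1.0 kcal/mol around the barrier at B3LYP/def2-SVP with the median added: so near the sum came to the barrier at B3LYP-D3(BJ)/def2-SVP in eight of ten or more of these steps. Held against this step: the sum, 26.1 kcal/mol, lies 0.6 kcal/mol from the barrier at B3LYP-D3(BJ)/def2-SVP, 26.7 kcal/mol: inside the allowance.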